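Let us start with what sits on the reacting carbons. The diene `[CH2:1]=[CH:2][C:8](=[CH2:6])Cl` carries its chlorine on C8, an inner carbon of the chain C1, C2, C8, C6. Its partner `[CH2:9]=[C:5](SC)C(=O)OC` has a bare methylene end at C9, while C5 bears both a methyl ester group and a methylthio group. Drawn out, C1-C9 forms and C6-C5 forms, so a cyclohexene closes. In it C1-C2, C6-C8 and C5-C9 drop to single bonds, while C2-C8 rises to a double bond that still carries the chlorine. C5 ends up with four non-hydrogen neighbours in `COC(=O)[C@]1(SC)CCC=C(Cl)C1`.

The forecaster reasoned that approach of C6 onto the fully substituted C5 should cost energy at the saddle point. It also thought that this pairing of the termini should be less than the best electronic match, so that the barrier would stand above that of a plain acrylate with a simple diene. For the reaction energy, the forecaster argued that trading two pi bonds for two sigma bonds should release energy, and it expected the quaternary centre to take away part of that gain.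

Now we need a convention, and we say it once: what follows is electronic energy at ωB97M-V/def2-TZVP on geometries from B3LYP-D3(BJ)/def2-SVP in the gas phase wherever nothing else is named, with each barrier counted from the separated molecules. For the height of the saddle point, whose reacting atoms form a ring of six, the calculation gives a 15.4 kcal/mol barrier in electronic energy above the separated molecules at ωB97M-V/def2-TZVP//B3LYP-D3(BJ)/def2-SVP in the gas phase. On that height, the blind forecast of 22.0 kcal/mol for the barrier in electronic energy above the separated molecules at ωB97M-V/def2-TZVP//B3LYP-D3(BJ)/def2-SVP in the gas phase lies 6.6 kcal/mol over the calculated value. The blind forecast of -33.0 kcal/mol for the reaction energy in electronic energy between the separate, relaxed molecules of the two sides at ωB97M-V/def2-TZVP//B3LYP-D3(BJ)/def2-SVP in the gas phase lies 16.6 kcal/mol over the calculated value.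

Next we walk through the kinds of energy for this same saddle point. With zero-point energy we write down a 16.9 kcal/mol barrier in electronic energy with zero-point energy above the separated molecules at ωB97M-V/def2-TZVP//B3LYP-D3(BJ)/def2-SVP in the gas phase. The enthalpy of activation is the difference in enthalpy between the saddle point and the starting molecules, thermal terms included. Here it comes as a 16.3 kcal/mol barrier in enthalpy above the separated molecules at ωB97M-V/def2-TZVP//B3LYP-D3(BJ)/def2-SVP in the gas phase. The free energy is the next line on the board, with a 30.5 kcal/mol barrier in free energy (harmonic, 1 atm) above the separated molecules at ωB97M-V/def2-TZVP//B3LYP-D3(BJ)/def2-SVP in the gas phase. Treating the low modes after Grimme, we get a 31.1 kcal/mol barrier in free energy (low modes after Grimme, 1 atm) above the separated molecules at ωB97M-V/def2-TZVP//B3LYP-D3(BJ)/def2-SVP in the gas phase. Changing the standard state as well leaves us with a 29.2 kcal/mol barrier in free energy (low modes after Grimme, 1 M) above the separated molecules at ωB97M-V/def2-TZVP//B3LYP-D3(BJ)/def2-SVP in the gas phase.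

Then the levels, on unchanged geometries: the barrier in electronic energy above the separated molecules in the gas phase, always with the saddle point and the minima on both sides as optimised at B3LYP-D3(BJ)/def2-SVP, comes to 6.5 kcal/mol at B3LYP-D3(BJ)/def2-SVP, 7.7 kcal/mol at PBE0-D3(BJ)/def2-TZVP, 11.9 kcal/mol at ωB97X-D/def2-SVP and 15.4 kcal/mol at ωB97M-V/def2-TZVP. Against the geometry's own level, going from B3LYP-D3(BJ)/def2-SVP to ωB97X-D/def2-SVP//B3LYP-D3(BJ)/def2-SVP, in electronic energy in the gas phase, raises the barrier, counted from the separated molecules, by 5.4 kcal/mol. The media go up on the board at the end. For toluene, going from the gas phase to the SMD (solvation model based on density) continuum model of toluene at B3LYP-D3(BJ)/def2-SVP, in electronic energy, moves the barrier, counted from the separated molecules, by 0.1 kcal/mol, which counts as about the same. For acetonitrile, going from the gas phase to the SMD (solvation model based on density) continuum model of acetonitrile at B3LYP-D3(BJ)/def2-SVP, in electronic energy, moves the barrier, counted from the separated molecules, by 0.2 kcal/mol, which counts as about the same.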